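In `C=[C:5](C)[CH:4](N)[N:3]=[CH2:6]` the carbon C4 carries four different neighbours: an amino group, a hydrogen, the imine nitrogen N3 and the alkene carbon C5. C5 is the inner carbon of an isopropenyl group, with a methyl group and a terminal methylene on it. On the other side, N3 is doubly bonded to the methylene carbon C6, and H6 is one of the hydrogens on C6.

What has to happen for this molecule to fall into `[CH-]=[N+]=CN` and `C=CC`? The whole change is `C=[C:5](C)[CH:4](N)[N:3]=[CH2:6]>>N[CH:4]=[N+:3]=[CH-:6].C=[CH:5]C`. C4-C5 breaks, which frees the isopropenyl group from the rest. C6-H6 breaks and C5-H6 forms, so the hydrogen moves from the imine carbon to the alkene carbon, and propene leaves. In the fragment that stays, C4-N3 rises to a double bond, and the drawing puts a positive formal charge on N3 and a negative one on C6.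

Which atoms take part at the saddle point? They are C5, C4, N3, C6 and H6, and there they form a ring of five atoms.

Where do the geometries come from? The saddle point and the minima on both sides were optimised at B3LYP-D3(BJ)/def2-SVP in the gas phase; every other level named below is a single point on those structures. For the energies a convention is needed: unless something else is named, an energy here is an electronic energy at B3LYP-D3(BJ)/def2-SVP in the gas phase, and a barrier is counted from the minimum at the reactant end of the path.

How high is the barrier at the geometry's own level, and what do the other three levels make of it? By the calculation, the barrier in electronic energy above the minimum at the reactant end of the path in the gas phase, always with the saddle point and the minima on both sides as optimised at B3LYP-D3(BJ)/def2-SVP, comes to 65.3 kcal/mol at B3LYP-D3(BJ)/def2-SVP, 65.9 kcal/mol at B3LYP/def2-SVP, 74.0 kcal/mol at M06-2X/def2-TZVP and 74.5 kcal/mol at ωB97M-V/def2-TZVP.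

How do the products lie against the reactant? At the geometry's own level the calculation gives a reaction energy of 41.9 kcal/mol in electronic energy between the minima at the two ends of the path at B3LYP-D3(BJ)/def2-SVP in the gas phase. The next level gives a reaction energy of 40.1 kcal/mol in electronic energy between the minima at the two ends of the path at B3LYP/def2-SVP//B3LYP-D3(BJ)/def2-SVP in the gas phase. After that come a reaction energy of 46.2 kcal/mol in electronic energy between the minima at the two ends of the path at M06-2X/def2-TZVP//B3LYP-D3(BJ)/def2-SVP in the gas phase and a reaction energy of 47.7 kcal/mol in electronic energy between the minima at the two ends of the path at ωB97M-V/def2-TZVP//B3LYP-D3(BJ)/def2-SVP in the gas phase.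

How much does the barrier move when the level changes? The levels are taken in the same order as above. For the first of them, in electronic energy in the gas phase, the change from B3LYP-D3(BJ)/def2-SVP to B3LYP/def2-SVP//B3LYP-D3(BJ)/def2-SVP moves the barrier, counted from the minimum at the reactant end of the path, by 0.7 kcal/mol, which counts as about the same. For the second, in electronic energy in the gas phase, the change from B3LYP-D3(BJ)/def2-SVP to M06-2X/def2-TZVP//B3LYP-D3(BJ)/def2-SVP raises the barrier, counted from the minimum at the reactant end of the path, by 8.7 kcal/mol. For the third, in electronic energy in the gas phase, the change from B3LYP-D3(BJ)/def2-SVP to ωB97M-V/def2-TZVP//B3LYP-D3(BJ)/def2-SVP raises the barrier, counted from the minimum at the reactant end of the path, by 9.2 kcal/mol.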